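The case under discussion joins `C=CN=[N+]=[N-]` and `C=C(C)[N+](=O)[O-]` to give `C=CN1C[C@](C)([N+](=O)[O-])N=N1`; with the reacting atoms labelled, the step is `C=C[N:4]=[N+:7]=[N-:9].C[C:1]([N+](=O)[O-])=[CH2:8]>>C=C[N:4]1[N:7]=[N:9][C@@:1](C)([N+](=O)[O-])[CH2:8]1`. The drawn structures already say a good deal about the surroundings of these atoms. In the azide, N4 is the nitrogen that carries the vinyl group, N7 is the central nitrogen with the formal positive charge, and N9 is the terminal nitrogen with the formal negative charge. In the alkene, C1 bears both a methyl group and a nitro group, while C8 is an unsubstituted methylene end. The product is a five-membered ring made up of three nitrogen atoms and two carbon atoms, and the carbon with the methyl and nitro groups has become a stereocentre with four different neighbours.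

Two bonds form. N4-C8 is a new bond that links the vinyl-bearing nitrogen to the methylene carbon, and N9-C1 is a new bond that links the terminal nitrogen to the substituted carbon. Within the alkene, C8-C1 drops to a single bond, as does N4-N7 within the azide. The regiochemistry is thus fixed by the structures; what they leave open is the course of the step. How do the lengths of the two new bonds stand at given points of the path? Where along the path does the transition state lie? Do the bonds change in one sweep or in separate phases? How high is the barrier?

Two conventions are needed before the path can be followed: bond orders are Wiberg bond orders in the IAO basis and charges are IAO charges, and energies are given in electronic energy at B3LYP-D3(BJ)/def2-SVP in the gas phase, unless something else is named, and a barrier is counted from the complex of the two partners.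

The place to look on the reactant side of the path is the pair of contacts between the azide termini and the two alkene carbons: at 26% of the stretch of the path in which the bonds change the electronic energy at B3LYP-D3(BJ)/def2-SVP in the gas phase is 15.5 kcal/mol above the complex of the two partners, with N4-C8 at 2.24 Å (bond order 0.19), N9-C1 at 2.44 Å (0.13).

The location of the saddle point comes next, and in the calculation the transition state lies at 44% of the stretch of the path in which the bonds change. On the matter of its character, judged by how far the bond changes have come, the transition state is early.

Beyond the saddle point the same two contacts remain the thing to watch, now with the energy past its maximum: at 50% of the stretch of the path in which the bonds change the electronic energy at B3LYP-D3(BJ)/def2-SVP in the gas phase is 17.9 kcal/mol above the complex of the two partners, with N4-C8 at 1.99 Å (bond order 0.46), N9-C1 at 2.16 Å (0.37).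

For each new bond a midpoint of its change can also be given. According to the computed bond orders, N4-C8 reaches half of its change at 52% of the stretch of the path in which the bonds change, and N9-C1 reaches half of its change at 59% of that stretch. As to the shape of the whole event, along the path the bonds change in one stage.

There remains the height of the climb. The path itself yields a barrier in electronic energy above the complex of the two partners at B3LYP-D3(BJ)/def2-SVP in the gas phase that comes to 18.4 kcal/mol. A single-point refinement on the same geometries gives a barrier in electronic energy above the complex of the two partners at ωB97M-V/def2-TZVP//B3LYP-D3(BJ)/def2-SVP in the gas phase that comes to 22.3 kcal/mol.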